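When people quote "the barrier" for this ring closure, which number do they mean, and how high is it?

Look at the drawing first: `FC(F)(F)Oc1cc[c:7]([N:2]=[N+:9]=[N-:6])[n:8]n1>>FC(F)(F)Oc1cc[c:7]2[n:2][n:9][n:6][n:8]2n1`. The reactant as drawn has one six-membered ring holding two adjacent nitrogens. C7 carries the azide chain N2, N9, N6, and N8 stands right next to C7 in that ring. The trifluoromethoxy group sits across the ring from C7. The bond N8-N6 forms, and no drawn bond breaks. The product has a five-membered ring fused to the six-membered one.

As drawn, from left to right, this step is an azide-tetrazole ring closure.

Before any calculation, consider what a forecaster made of these structures. The forecaster reasoned that the azide must bend and give up some stabilization of its linear chain. It thought that N8 would be a poor nucleophile in an electron-poor ring. The trifluoromethoxy group should slightly raise the climb, the forecaster argued. It expected that group to trim the preference for the closed form as well. The forecaster still expected the new fused ring to bring stabilization and place the closed form below the open azide.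

Now we need a convention for the energies: unless something else is named, an energy here is an electronic energy at ωB97M-V/def2-TZVP on geometries from B3LYP-D3(BJ)/def2-SVP in the gas phase, and a barrier is counted from the reactant at its lowest located minimum. For this closure the calculation gives a 19.6 kcal/mol barrier in electronic energy above the reactant at its lowest located minimum at ωB97M-V/def2-TZVP//B3LYP-D3(BJ)/def2-SVP in the gas phase. The blind forecast of 22.0 kcal/mol for the barrier in electronic energy above the reactant at its lowest located minimum at ωB97M-V/def2-TZVP//B3LYP-D3(BJ)/def2-SVP in the gas phase was 2.4 kcal/mol too high.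

Keep the same saddle point and step through the kinds of energy. The next entry is a 19.2 kcal/mol barrier in electronic energy with zero-point energy above the reactant at its lowest located minimum at ωB97M-V/def2-TZVP//B3LYP-D3(BJ)/def2-SVP in the gas phase. The enthalpy of activation is the difference in enthalpy between the saddle point and the reactant, the heat that must go in at constant pressure to reach the saddle point. Here the calculation arrives at an 18.6 kcal/mol barrier in enthalpy above the reactant at its lowest located minimum at ωB97M-V/def2-TZVP//B3LYP-D3(BJ)/def2-SVP in the gas phase. Then comes a 20.0 kcal/mol barrier in free energy (harmonic, 1 atm) above the reactant at its lowest located minimum at ωB97M-V/def2-TZVP//B3LYP-D3(BJ)/def2-SVP in the gas phase. Beside it stands a 20.0 kcal/mol barrier in free energy (harmonic, 1 M) above the reactant at its lowest located minimum at ωB97M-V/def2-TZVP//B3LYP-D3(BJ)/def2-SVP in the gas phase. The treatment of the low modes brings a 19.8 kcal/mol barrier in free energy (low modes after Grimme, 1 atm) above the reactant at its lowest located minimum at ωB97M-V/def2-TZVP//B3LYP-D3(BJ)/def2-SVP in the gas phase. With the other standard state, the entry is a 19.8 kcal/mol barrier in free energy (low modes after Grimme, 1 M) above the reactant at its lowest located minimum at ωB97M-V/def2-TZVP//B3LYP-D3(BJ)/def2-SVP in the gas phase.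

Now for the method itself. Keeping the structures of the saddle point and of the minima on both sides as B3LYP-D3(BJ)/def2-SVP gave them, the barrier in electronic energy above the reactant at its lowest located minimum in the gas phase is 19.4 kcal/mol at B3LYP-D3(BJ)/def2-SVP, 19.8 kcal/mol at B3LYP-D3(BJ)/def2-TZVP, 22.0 kcal/mol at M06-2X/6-311+G(d,p), 19.7 kcal/mol at PBE0-D3(BJ)/def2-SVP and 19.6 kcal/mol at ωB97M-V/def2-TZVP. Take the shifts one at a time. Going from B3LYP-D3(BJ)/def2-SVP to B3LYP-D3(BJ)/def2-TZVP//B3LYP-D3(BJ)/def2-SVP, in electronic energy in the gas phase, moves the barrier, counted from the reactant at its lowest located minimum, by 0.4 kcal/mol, which counts as about the same. Going from B3LYP-D3(BJ)/def2-SVP to M06-2X/6-311+G(d,p)//B3LYP-D3(BJ)/def2-SVP, in electronic energy in the gas phase, raises the barrier, counted from the reactant at its lowest located minimum, by 2.6 kcal/mol. Going from B3LYP-D3(BJ)/def2-SVP to PBE0-D3(BJ)/def2-SVP//B3LYP-D3(BJ)/def2-SVP, in electronic energy in the gas phase, moves the barrier, counted from the reactant at its lowest located minimum, by 0.3 kcal/mol, which counts as about the same.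

Last, look at where the step leads. The path has a reaction energy in electronic energy between the minima at the two ends of the path at ωB97M-V/def2-TZVP//B3LYP-D3(BJ)/def2-SVP in the gas phase that comes to -9.1 kcal/mol. The two molecules have a reaction energy in electronic energy between the separate, relaxed molecules of the two sides at ωB97M-V/def2-TZVP//B3LYP-D3(BJ)/def2-SVP in the gas phase that comes to -9.1 kcal/mol. The geometry's own method has a reaction energy in electronic energy between the minima at the two ends of the path at B3LYP-D3(BJ)/def2-SVP in the gas phase that comes to -3.7 kcal/mol. The blind forecast of -5.0 kcal/mol for the reaction energy in electronic energy between the separate, relaxed molecules of the two sides at ωB97M-V/def2-TZVP//B3LYP-D3(BJ)/def2-SVP in the gas phase was 4.1 kcal/mol too high.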